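`C[C:5](C[C@@]1([OH:8])C(=O)Nc2ccc(F)cc21)=[O:6].[RuH:4]<-1<-2<-3<-4<-5<-6([O:2]CC[NH:3]6C)<-[cH]6[cH]5[cH]4[cH]1[cH]3[cH]62`

The organic partner is a methyl ketone, with C5 and O6 as its carbonyl, and its methylene is bound to the ring carbon of a fluorinated oxindole that also bears the hydroxyl carrying H8. The step is drawn here: `C[C:5](C[C@@]1([OH:8])C(=O)Nc2ccc(F)cc21)=[O:6].[RuH:4]<-1<-2<-3<-4<-5<-6([O:2]CC[NH:3]6C)<-[cH]6[cH]5[cH]4[cH]1[cH]3[cH]62>>C[C@@H:5](C[C@@]1([OH:8])C(=O)Nc2ccc(F)cc21)[OH:6].[Ru:4]1<-2<-3<-4<-5<-6(<-[cH]7[cH]6[cH]5[cH]2[cH]3[cH]74)[O:2]CC[N:3]1C`. The neural network potential OrbMol v2 supplied the coordinates and energies. In the starting complex Ru4 holds benzene and an amino alkoxide. The hydride H4 sits on the metal, H3 sits on the methylated amine N3, and an ethylene bridge joins O2 to N3. What happens here is the reduction of a carbonyl group by a ruthenium hydride and the amine bound beside it. As drawn, C5-H4 and O6-H3 form, and Ru4-H4 and N3-H3 break. The end drawing holds a secondary alcohol, and N3 is there an amido nitrogen on the metal. Just this step of the cycle was calculated. At the start and at the end the two drawn molecules make up a single complex.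

The drawing leaves several questions open. How far has each hydrogen travelled at the saddle point? Does the hydroxyl carrying H8 stay in contact with O2 throughout? Do the hydride and the proton cross in one event? No bond lengths are given for the start and the end, as too few were checked. C5-H4 is 1.21 Å at the saddle point, and Ru4-H4 is 1.87 Å at the saddle. O6-H3 is 1.35 Å at the saddle point, and N3-H3 is 1.17 Å at the saddle point. At the saddle point the hydride lies nearer to carbon than to the metal but still bridges both, and the proton is on the move. The angle Ru4-H4-C5 measures 146° in the transition structure, and at the transition state the angle N3-H3-O6 comes to 166°. O6-C5 is 1.33 Å at the saddle point, and at the saddle point Ru4-N3 reads 2.10 Å. At the transition state H8···O2 reads 1.7 Å; it is 1.6 Å before the step and 1.9 Å after the step. A stop on the way, at an ion pair in which only the hydride has moved, is not ruled out by this method, and it would mean a second saddle point.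

The energies remain: what does the climb cost, and where does the end lie against the start? OrbMol v2 aims to copy ωB97M-V/def2-TZVPD; a small network taught at this level on similar steps corrected its electronic energies. Zero-point energy is not part of the electronic energies, and a hydrogen moves in this step. The zero is the starting minimum, with gas-phase electronic energy. The step requires a climb of 13.8 kcal/mol to the saddle point. The barrier is counted from a single arrangement and conformer of the partners, and a lower one may exist. Counted from the start, the final form is 1.5 kcal/mol higher, which leaves an activation barrier of 12.3 kcal/mol for the way back.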